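Given `C[C:2](O)=[O:7]` and `[H]/N=[CH:3]\C`, with H3 leaving C3, does H3 go to O7 or to C2 of the carbonyl group?

In the carboxylic acid, C2 carries a methyl group, a hydroxyl group and the doubly bonded O7. In the imine, C3 carries a methyl group, H3 and a doubly bonded nitrogen that bears a hydrogen of its own. Both channels break C3-H3, and in both C2-O7 drops to a single bond. In channel 2, drawn as `C[C:2](O)=[O:7].[H]/N=[CH:3]\C>>[H]/N=[C:3](\C)[C:2](C)(O)[OH:7]`, C2-C3 forms and O7-H3 forms: the product holds a new carbon-carbon bond, and C2 bears two hydroxyl groups. In channel 1, drawn as `C[C:2](O)=[O:7].[H]/N=[CH:3]\C>>[H]/N=[C:3](\C)[O:7][CH:2](C)O`, C2-H3 forms and O7-C3 forms: in the product the former H3 stands on C2, O7 bridges C2 and C3, and C2 bears one hydroxyl group. The fork is a swap of partners on the carbonyl group: C3 takes C2 in channel 2 and O7 in channel 1, and H3 takes O7 in channel 2 and C2 in channel 1. The two products are isomers of one another, each a single molecule holding all the atoms of both reactants, and in neither product does C3 bear a hydrogen. At the transition state of each channel the reacting atoms form a ring of four atoms.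

Here, by bond order is meant the Wiberg bond order in the IAO basis, at B3LYP-D3(BJ)/def2-SVP on the data set's geometries. Three questions stand open. How far has each changing bond come at each saddle point? How high is each barrier? What sets the two transition states apart?

Take channel 2, where the ring holds C2, C3, H3 and O7. For the bond that breaks, C3-H3 has made 69% of its change in bond order at the transition state of channel 2. For the two new bonds, C2-C3 has made 30% of its change in bond order, and O7-H3 has made 45% of its change in bond order.

C3-H3 breaks in channel 1 as well, beside a different pair of new bonds. For the bond that breaks, C3-H3 has made 62% of its change in bond order at the transition state of channel 1. For the two new bonds, C2-H3 has made 52% of its change in bond order, and O7-C3 has made 32% of its change in bond order.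

How high do these two saddle points lie? The energies are the RGD1 data set's own, at B3LYP-D3/TZVP; the set assigned each saddle point to its reaction with a trained classifier and reports no path followed from any of them at a DFT level; bond orders and charges are ours, at B3LYP-D3(BJ)/def2-SVP on the data set's geometries. In what follows, barriers are counted from the separate reactants, each as the data set optimised it on its own; unless something else is named they are given in electronic energy, in the gas phase, at B3LYP-D3/TZVP. From channel 1 to channel 2 the barrier in electronic energy at B3LYP-D3/TZVP in the gas phase (above the separate reactants, each as the data set optimised it on its own) goes up by 8.3 kcal/mol, from 63.6 kcal/mol to 71.9 kcal/mol. No winner is named among these channels: the data set holds further channels from this reactant that are not told here.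

And the products? The reaction energy in electronic energy at B3LYP-D3/TZVP in the gas phase (between the molecules of the two sides, each as the data set optimised it on its own) on channel 1, -10.5 kcal/mol, is lower than that on channel 2, -5.4 kcal/mol.

Where do the two saddle points stand between reactants and products? The transition state is central in both channels. Now the two transition states side by side: the two channels are about the same in the mean share of their change in bond order that the three forming and breaking bonds have made and the synchronicity, all at the transition state. One bond can be compared directly, C3-H3, which breaks in both channels: the share of its change in bond order that C3-H3 has made at the transition state of channel 1, 62%, is smaller than that at the transition state of channel 2, 69%.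

Within the ring of channel 2, the bond that breaks is set against each new bond. At the transition state of channel 2, C2-C3 is less advanced than C3-H3, and C3-H3 is further along than O7-H3 at the transition state of channel 2. For channel 1 the reference is O7-C3, against which each of the other two bonds is measured: at the transition state of channel 1, C3-H3 is further along than O7-C3, and C2-H3 is further along than O7-C3 at the transition state of channel 1.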